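What has to change for `[CH2:2]=[CH:8]/[CH:3]=[CH:7]\[CH:5]=[CH:6]\C#N` to become `N#C[C@@H:6]1[CH:5]=[CH:7][CH:3]=[CH:8][CH2:2]1`? One new bond, C2-C6, forms between the methylene end C2 and C6, the carbon that bears the cyano group. Along the chain between them, C2-C8, C3-C7 and C5-C6 each drop to a single bond, while C8-C3 and C7-C5 each rise to a double bond. C2 and C6 are the two ends of a chain of six carbon atoms, so a ring closes; the product as drawn is a six-membered ring with two double bonds. With labels the step is `N#C/[CH:6]=[CH:5]/[CH:7]=[CH:3]\[CH:8]=[CH2:2]>>N#C[C@H:6]1[CH2:2][CH:8]=[CH:3][CH:7]=[CH:5]1`.

The drawing tells which bonds change. It tells nothing about the price. A sceptic asks three things. How high is the barrier? How does the product stand in energy against the open chain? And how firmly does either number hold once the level of theory is exchanged?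

An energy means something only with its convention attached, and here it is this: unless something else is named, an energy here is an electronic energy at B3LYP-D3(BJ)/def2-SVP in the gas phase, and a barrier is counted from the reactant at its lowest located minimum. The saddle point and the minima on both sides were optimised at that level; every other level is a single point on those geometries.

Now the climb: the barrier in electronic energy above the reactant at its lowest located minimum in the gas phase, always with the saddle point and the minima on both sides as optimised at B3LYP-D3(BJ)/def2-SVP, comes to 28.6 kcal/mol at B3LYP-D3(BJ)/def2-SVP, 29.3 kcal/mol at B3LYP-D3(BJ)/def2-TZVP and 29.5 kcal/mol at ωB97X-D/def2-SVP.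

What does the other basis set alone do? In the calculation, going from B3LYP-D3(BJ)/def2-SVP to B3LYP-D3(BJ)/def2-TZVP//B3LYP-D3(BJ)/def2-SVP, in electronic energy in the gas phase, moves the barrier, counted from the reactant at its lowest located minimum, by 0.7 kcal/mol, which counts as about the same. The product side at the geometry's own level shows a reaction energy of -11.1 kcal/mol in electronic energy between the separate, relaxed molecules of the two sides at B3LYP-D3(BJ)/def2-SVP in the gas phase. With the other basis set the computed result is a reaction energy of -8.5 kcal/mol in electronic energy between the separate, relaxed molecules of the two sides at B3LYP-D3(BJ)/def2-TZVP//B3LYP-D3(BJ)/def2-SVP in the gas phase.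

What of the remaining level? For the barrier, going from B3LYP-D3(BJ)/def2-SVP to ωB97X-D/def2-SVP//B3LYP-D3(BJ)/def2-SVP, in electronic energy in the gas phase, moves the barrier, counted from the reactant at its lowest located minimum, by 0.9 kcal/mol, which counts as about the same. For the product side the single points yield a reaction energy of -17.8 kcal/mol in electronic energy between the separate, relaxed molecules of the two sides at ωB97X-D/def2-SVP//B3LYP-D3(BJ)/def2-SVP in the gas phase.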